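The nitrone `C=CC[N+:3](=[CH2:8])[O-:5]` carries three groups on N3: an allyl group, the oxygen O5 with its formal negative charge, and a methylene end, C8, joined to the positively charged N3 by a double bond. The alkyne `[CH:9]#[C:4]c1cccnc1` has a pyridine ring directly on C4, one end of the triple bond, while the other end, C9, carries a hydrogen. The double bond of the allyl group lies one carbon away from N3 and stands unchanged in the drawn product `C=CC[N:3]1[CH2:8][CH:9]=[C:4](c2cccnc2)[O:5]1`. As drawn, from left to right, this step is a 1,3-dipolar cycloaddition of a nitrone to an alkyne. Reading the product against the two reactants, C8-C9 forms and O5-C4 forms, so a five-membered ring closes through N3, C8, C9, C4 and O5. C8-N3 drops to a single bond, and C9-C4 drops to a double bond.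

At the saddle point, the reacting atoms form a ring of five atoms. That saddle point and the minima on both sides were optimised at B3LYP-D3(BJ)/def2-SVP. Two further levels enter as single points on that same set of geometries. What does each of these two levels do to the barrier of this step? How high does the barrier stand at each of the three? And what reaction energy belongs to each?

What follows is electronic energy at B3LYP-D3(BJ)/def2-SVP in the gas phase wherever nothing else is named, with each barrier counted from the separated molecules. With the functional kept and the basis set exchanged, going from B3LYP-D3(BJ)/def2-SVP to B3LYP-D3(BJ)/def2-TZVP//B3LYP-D3(BJ)/def2-SVP, in electronic energy in the gas phase, raises the barrier, counted from the separated molecules, by 4.6 kcal/mol. With functional and basis set both exchanged, going from B3LYP-D3(BJ)/def2-SVP to ωB97X-D/6-311+G(d,p)//B3LYP-D3(BJ)/def2-SVP, in electronic energy in the gas phase, raises the barrier, counted from the separated molecules, by 6.0 kcal/mol. For the barrier itself, on the geometries optimised at B3LYP-D3(BJ)/def2-SVP, the saddle point's and those of the minima on both sides, the barrier in electronic energy above the separated molecules in the gas phase comes to 6.1 kcal/mol at B3LYP-D3(BJ)/def2-SVP, 10.8 kcal/mol at B3LYP-D3(BJ)/def2-TZVP and 12.1 kcal/mol at ωB97X-D/6-311+G(d,p).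

Now the two sides of the step. For the nitrone and the alkyne on the left and the ring on the right, the calculation arrives at a reaction energy of -52.5 kcal/mol in electronic energy between the separate, relaxed molecules of the two sides at B3LYP-D3(BJ)/def2-SVP in the gas phase. Next comes a reaction energy of -44.5 kcal/mol in electronic energy between the separate, relaxed molecules of the two sides at B3LYP-D3(BJ)/def2-TZVP//B3LYP-D3(BJ)/def2-SVP in the gas phase. The third entry for this step is a reaction energy of -50.7 kcal/mol in electronic energy between the separate, relaxed molecules of the two sides at ωB97X-D/6-311+G(d,p)//B3LYP-D3(BJ)/def2-SVP in the gas phase.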